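`C[C@:7](c1ncco1)([CH2:3][CH:2]=[CH2:5])[CH:8]=[CH2:4]`

The carbon C7 in `C[C@:7](c1ncco1)([CH2:3][CH:2]=[CH2:5])[CH:8]=[CH2:4]` is a saturated centre that bears four different groups: a methyl group, an oxazole ring, a vinyl group and an allyl group. The oxazole ring is a five-membered ring of three carbons, one nitrogen and one oxygen, and it is attached through the carbon that lies between its nitrogen and its oxygen. The vinyl group consists of the methine carbon C8 and the methylene end C4, joined by a double bond. The allyl group runs from the methylene carbon C3 to the methine carbon C2 and on to the methylene end C5, with its double bond between C2 and C5. Of the six reacting atoms, C7 alone carries substituents that take no part in the change: the methyl group and the oxazole ring. The other five carry only hydrogen atoms besides their links within the reacting chain. The two methylene ends meet as the new bond C5-C4 forms, and in the same step C3-C7 breaks. C2-C3 and C7-C8 each rise to a double bond, while C5-C2 and C8-C4 each drop to a single bond. At the transition state, C3, C2, C5, C4, C8 and C7 form a ring of six atoms in a boat shape. The product is the open-chain isomer `C/[C:7](c1ncco1)=[CH:8]\[CH2:4][CH2:5][CH:2]=[CH2:3]`. C7 is now an alkene carbon and still bears the methyl group and the oxazole ring, which is unchanged. As drawn, the methyl group and C4 stand on the same side of the double bond to C8, with the oxazole ring across from C4. From C8 the chain continues through the methylene carbons C4 and C5 to C2, and it ends in the methylene carbon C3.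

As drawn, this reaction is a Cope rearrangement; a card of that class is counted over 32 such reactions that we have computed ourselves, each with a path that joins its two ends; all of them are computed here along the path that passes through a boat-shaped saddle point and forms the new stereogenic double bond in the (E) form, start from a 3,3-disubstituted 1,5-diene, and vary in the second group on the saturated carbon that bears a methyl group. The level is ωB97M-V/def2-TZVP//B3LYP-D3(BJ)/def2-SVP in the gas phase, the energies are electronic, and a barrier counts from the minimum at the reactant end of the path. The card's median barrier is 44.5 kcal/mol, and eight of ten of its barriers lie between 40.9 kcal/mol and 47.0 kcal/mol. As an estimate for a member left out, the median of the others has a mean absolute error of 1.8 kcal/mol; for 56% of the members it lies within two kcal/mol. This reaction's own estimate, made without it, is 44.5 kcal/mol. Computed for this reaction itself, the barrier is 43.2 kcal/mol. Against the card's middle eight tenths this barrier lies inside the span. The estimate came out 1.3 kcal/mol too high, a miss about as large as the card's mean error of 1.8 kcal/mol. At the saddle point, C5-C4: between 2.28 Å and 2.41 Å in eight of ten of the card's reactions, 2.35 Å by the card's estimate, 2.40 Å in the calculation; C3-C7: between 2.28 Å and 2.34 Å in eight of ten of the card's reactions, 2.30 Å by the card's estimate, 2.34 Å in the calculation. By how far its bonds have changed, this is a central transition state.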